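Notes to self on this step. In `Fc1c[n:7]cc(F)c1` the reacting atom is the ring nitrogen N7: both its neighbours are ring carbons bearing hydrogen, and each of those carbons is joined to a carbon bearing fluorine. In `[O:2]=[C:8]([O:5][OH:6])C1CC1` the cyclopropyl group sits on C8, which also carries the doubly bonded O2 and the singly bonded O5; O5 is bonded to O6, and O6 bears H6. The reaction as drawn is `Fc1cc(F)c[n:7]c1.C1CC1[C:8](=[O:2])[O:5][OH:6]>>Fc1cc(F)c[n+:7]([O-:6])c1.C1CC1[C:8]([OH:2])=[O:5]`. As drawn, from left to right, this step is an oxidation of a pyridine at nitrogen to its N-oxide by a peracid.

Reading the drawing: N7-O6 forms and H6-O2 forms, while O6-H6 and O6-O5 break. O5-C8 rises to a double bond and C8-O2 drops to a single bond.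

From the structures one would expect the lone pair on N7 to attack O6 along the O6-O5 axis, with H6 handed over to O2 in the same event. The forecaster reasoned that the two fluorines would lower the nucleophilicity of N7 and that the barrier should be higher for it than for unsubstituted pyridine. The forecaster argued that the proton transfer would lag behind the heavy atoms, so N7-O6 should form before O6-H6 breaks. The forecaster judged that the transition state should be central because the reaction would be moderately exothermic. It concluded that the path would run in two stages because the proton relay would follow the heavy-atom reorganization.

The atoms to track from here are N7, O6, O5, H6 and O2. For the energies, unless something else is named, barriers are counted from the complex of the two partners and given in electronic energy, in the gas phase, at B3LYP-D3(BJ)/def2-SVP. For the bonds, by bond order is meant the Wiberg bond order in the IAO basis, by charge the IAO charge.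

Begin with N7 and O6, and with H6 sitting between O6 and O2: at 2% of the stretch of the path in which the bonds change, the electronic energy at B3LYP-D3(BJ)/def2-SVP in the gas phase is 16.8 kcal/mol above the complex of the two partners, with N7-O6 at 2.16 Å (bond order 0.10), H6-O2 at 1.74 Å (0.10), O6-H6 at 0.99 Å (0.74), O6-O5 at 1.50 Å (0.87).

Where does the transition state lie on this stretch? 50% of the stretch of the path in which the bonds change lies before the transition state. The blind forecast that the transition state would be central does not hold: judged by how far the bond changes have come at the transition state, 32% on average (under 40% early, over 60% late), the transition state is early; the per cent of the stretch says where it lies on the way, which is another measure. Take O6-O5 and N7-O6 at that point: at the transition state, N7-O6 is less advanced than O6-O5. Then the two bonds to H6: at the transition state, H6-O2 is further along than O6-H6.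

How high is the transition state? The calculation gives a barrier of 34.0 kcal/mol at ωB97M-V/def2-TZVP//B3LYP-D3(BJ)/def2-SVP in the gas phase, in electronic energy, above the complex of the two partners. Next to it stands a barrier of 28.1 kcal/mol at B3LYP-D3(BJ)/def2-SVP in the gas phase, in electronic energy, above the complex of the two partners. The blind forecast of 24.0 kcal/mol for the barrier in electronic energy above the complex of the two partners at B3LYP-D3(BJ)/def2-SVP in the gas phase lies 4.1 kcal/mol under the calculated value.

Do the bonds change together or one after the other? The blind forecast that the path would run in two stages does not hold: the path has a single stage. Around O6, along the path O6-H6 lags behind O6-O5. As for N7-O6 against O6-H6, the blind forecast that N7-O6 would change before O6-H6 along the path holds: along the path N7-O6 changes before O6-H6.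

Back to N7, O6 and H6: at 100% of the stretch of the path in which the bonds change, the electronic energy at B3LYP-D3(BJ)/def2-SVP in the gas phase is 3.4 kcal/mol below the complex of the two partners, with N7-O6 at 1.36 Å (bond order 1.17), H6-O2 at 1.02 Å (0.67), O6-H6 at 1.52 Å (0.19), O6-O5 at 2.29 Å (0.02). The path goes on beyond the point at 100% of that stretch: the energy there is still 23.3 kcal/mol above the minimum at the product end of the path. The whole step carries a -26.7 kcal/mol reaction energy at B3LYP-D3(BJ)/def2-SVP in the gas phase, in electronic energy, between the minima at the two ends of the path.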